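How far has each of the two new bonds come when this step reaches its transition state? The step is drawn as `N#C[c:9]1[cH:8][cH:7]o[cH:2]1.C[C:1](c1ncco1)=[S:4]>>C[C@:1]1(c2ncco2)[C@H:7]2O[C@H:2]([C:9](C#N)=[CH:8]2)[S:4]1`. The step drawn here, read from left to right, is a hetero-Diels-Alder reaction of a diene with a thiocarbonyl compound. Partner A is `N#C[c:9]1[cH:8][cH:7]o[cH:2]1`, which bears C2, C7, C8 and C9, and partner B is `C[C:1](=[S:4])c1ncco1`, which bears C1 and S4.

Partner A is a ring of five atoms: oxygen links C2 and C7, C9 is bonded to C2 and C8, and C8 is bonded to C7. The cyano group sits on C9, directly next to C2, and C2 and C7 each bear one hydrogen. In partner B, C1 and S4 share a double bond, and C1 also carries a methyl group and a ring of five atoms holding oxygen and nitrogen. Reading the product against these structures, two bonds form, C7-C1 and C2-S4, and a new ring of six atoms closes through C1, S4, C2, C9, C8 and C7, with the oxygen of partner A as a bridge between C2 and C7. In the same step, C1-S4 drops to a single bond, C8-C9 rises to a double bond, and C7-C8 and C9-C2 drop to single bonds. Several questions stay open. How long are the forming bonds at the saddle point? Where does the saddle point lie between the two ends of the path? Which way does charge travel between the partners? How high is the barrier, and where does the step end?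

The optimised saddle point has a single imaginary frequency of 398i cm-1. Its forming bonds show lengths of 2.16 Å for C7-C1 and 2.23 Å for C2-S4 at the transition state. The finished bonds stand at C7-C1 measuring 1.59 Å at the product end of the path and C2-S4 measuring 1.90 Å. Bond orders are Wiberg bond orders in the IAO basis and charges are IAO charges, at B3LYP-D3(BJ)/def2-SVP. The bond order of C2-S4 at the transition state, 0.53, is larger than that of C7-C1, 0.42. C7-C1 has made 45% of its change in bond order at the transition state, and C2-S4 has made 58% of its change in bond order. On average the two forming bonds stand at 52% of their change in bond order, and this is a central transition state. Inside partner A, the same structure has C8-C9 with a bond order of 1.49 at the transition state, C7-C8 with a bond order of 1.29 and C9-C2 with a bond order of 1.16. Partner B contributes C1-S4 with a bond order of 1.30.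

Which partner gives electrons? In the calculation, partner A has given up 0.13 e of charge at the transition state, and partner B has taken up 0.13 e of charge at the transition state. Which forming bond carries the motion across the saddle point? C7-C1 makes up 75% of the stretching of the two forming bonds in the imaginary mode, and C2-S4 makes up 25% of the stretching of the two forming bonds in the imaginary mode. Does an intermediate lie between the two ends? The path runs in one stage.

That leaves the energies. Here the level is ωB97M-V/def2-TZVP//B3LYP-D3(BJ)/def2-SVP in the gas phase, energies are told in free energy (low modes after Grimme, 1 atm) and a barrier is measured from the separated molecules, save where something else is named. The calculation gives a 28.0 kcal/mol barrier in free energy (low modes after Grimme, 1 atm) above the separated molecules at ωB97M-V/def2-TZVP//B3LYP-D3(BJ)/def2-SVP in the gas phase. The step closes with a 7.1 kcal/mol reaction energy in free energy (low modes after Grimme, 1 atm) between the separate, relaxed molecules of the two sides at ωB97M-V/def2-TZVP//B3LYP-D3(BJ)/def2-SVP in the gas phase.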